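Let us start at the board with the two molecules as drawn. On the left stands `C=C[N:5]=[N+:4]=[N-:6]`, where N5 carries the vinyl group, N4 sits in the middle of the chain and N6 is its open end. Beside it we put `N#CC[CH:2]=[CH2:1]`, where C1 is the terminal methylene end of the double bond and C2 carries the cyanomethyl group. The cyano group sits one methylene away from C2.

Each end of the azide can reach each end of the double bond, and that is our fork. One way is `C=C[N:5]=[N+:4]=[N-:6].N#CC[CH:2]=[CH2:1]>>C=C[N:5]1[N:4]=[N:6][CH2:1][C@@H:2]1CC#N`: N5 bonds to C2 and N6 bonds to C1, the substituted carbon at the substituted nitrogen. The other way is `C=C[N:5]=[N+:4]=[N-:6].N#CC[CH:2]=[CH2:1]>>C=C[N:5]1[N:4]=[N:6][C@H:2](CC#N)[CH2:1]1`: N5 bonds to C1 and N6 bonds to C2, the substituted carbon at the terminal nitrogen. Either way two bonds form, the C1-C2 and N4-N5 double bonds drop to single bonds, and a five-membered ring of three nitrogens and two carbons closes.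

What should we look for from the structures alone? The forecaster reasoned that the cyano group would exert just a mild inductive pull. It reasoned that the alkene would keep the polarity of a simple terminal olefin, with the larger lobe of its occupied pi orbital at C1. The forecaster thought that the vinyl group would make the azide a bit more electrophilic. The main orbital pairing should then be the occupied pi orbital of the alkene with the empty orbital of the azide. In that empty orbital N6 should carry the larger coefficient. The best overlap would then put N6 on C1 and N5 on C2. The forecaster expected that the path with the substituted carbon at the substituted nitrogen would have the lower barrier.

Energies need one convention: unless the sentence names something else, read every energy as electronic energy at ωB97M-V/def2-TZVP on geometries from B3LYP-D3(BJ)/def2-SVP in the gas phase and every barrier as measured from the separated molecules. The blind forecast that the substituted carbon at substituted nitrogen path would have the lower barrier does not hold: the barrier in electronic energy above the separated molecules at ωB97M-V/def2-TZVP//B3LYP-D3(BJ)/def2-SVP in the gas phase on the substituted carbon at terminal nitrogen path, 19.4 kcal/mol, and that on the substituted carbon at substituted nitrogen path, 19.2 kcal/mol, are about the same.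

Now we walk each path up to its saddle point, where the reacting atoms form a ring of five atoms. For the new bonds and for the atoms we want a common measure: charges are IAO charges and bond orders are Wiberg bond orders in the IAO basis, at B3LYP-D3(BJ)/def2-SVP. We begin with the path that joins N5 to C2: N5-C2 has made 33% of its change in bond order at the transition state of the substituted carbon at substituted nitrogen path, and N6-C1 has made 40% of its change in bond order. On the rival path, N5-C1 has made 35% of its change in bond order at the transition state of the substituted carbon at terminal nitrogen path, and N6-C2 has made 36% of its change in bond order. How far along the two paths do these saddle points sit? The transition state is early in both paths.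

Back to the two barriers. The barrier in electronic energy above the separated molecules at ωB97M-V/def2-TZVP//B3LYP-D3(BJ)/def2-SVP in the gas phase of the substituted carbon at substituted nitrogen path and that of the substituted carbon at terminal nitrogen path lie 0.2 kcal/mol apart, which counts as about the same. The substituted carbon at substituted nitrogen path and the substituted carbon at terminal nitrogen path lie too close to name a winner.

Next, what do the atoms look like at the two saddle points? Start with the nitrogen that carries the vinyl group: the calculation has N5 with a charge of -0.18 e at the transition state of the substituted carbon at substituted nitrogen path and, on the rival path, N5 with a charge of -0.16 e at the transition state of the substituted carbon at terminal nitrogen path. For the open end of the azide, the charge on N6 at the transition state of the substituted carbon at terminal nitrogen path, -0.16 e, and that at the transition state of the substituted carbon at substituted nitrogen path, -0.14 e, are about the same. Now the alkene carbons. The path joining N5 to C2 shows C2 with a charge of -0.08 e at the transition state of the substituted carbon at substituted nitrogen path beside C1 with a charge of -0.29 e. The rival path shows C2 with a charge of -0.14 e at the transition state of the substituted carbon at terminal nitrogen path beside C1 with a charge of -0.24 e.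

What do the two products look like against the starting molecules? The reaction energy in electronic energy between the separate, relaxed molecules of the two sides at ωB97M-V/def2-TZVP//B3LYP-D3(BJ)/def2-SVP in the gas phase on the substituted carbon at terminal nitrogen path, -33.6 kcal/mol, and that on the substituted carbon at substituted nitrogen path, -32.8 kcal/mol, are about the same. One last look at the two barriers: the barrier in electronic energy above the separated molecules at B3LYP-D3(BJ)/def2-SVP in the gas phase on the substituted carbon at terminal nitrogen path, 12.9 kcal/mol, and that on the substituted carbon at substituted nitrogen path, 12.6 kcal/mol, are about the same.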